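`CC[C:6](C(=O)OC)=[N+:7]=[N-:9].C[C:4]#[CH:3]>>CC[C@:6]1(C(=O)OC)[N:7]=[N:9][C:4](C)=[CH:3]1`

`CC[C:6](C(=O)OC)=[N+:7]=[N-:9].CS[C:4]#[CH:3]>>CC[C@:6]1(C(=O)OC)[N:7]=[N:9][C:4](SC)=[CH:3]1`

As drawn, from left to right, either reaction is a 1,3-dipolar cycloaddition of a diazo compound to an alkyne.

The methyl member and the methylthio member start from the same diazo compound. C6 carries an ethyl group and a methyl ester and is joined by a double bond to N7, the middle nitrogen, which bears the positive charge; N9, the end nitrogen, bears the negative charge. The partner in each case is an alkyne whose end carbon, C3, bears a hydrogen. In both, two bonds form: C6-C3 and N9-C4. Neither reaction breaks a bond outright. C6-N7 drops to a single bond, and the triple bond C3-C4 becomes a double bond. The one group that is changed sits on C4, an atom that takes part in a new bond: the methyl member has a methyl group there, and the methylthio member has a methylthio group, attached to C4 through its sulfur. The products are five-membered rings built from C6, N7, N9, C4 and C3, with a double bond between N7 and N9 and another between C3 and C4. C6 is now a ring carbon with four single bonds, still bearing the ethyl group and the ester, and C3 keeps its hydrogen.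

The zero of both barriers is the separated molecules; at 1.0 kcal/mol or less a gap counts as too close to call; the kind of energy and the medium stay the same throughout: electronic energy, in the gas phase; no structure is optimised anew for either level: the geometries are those of B3LYP-D3(BJ)/def2-SVP.

For the methyl member the barrier at B3LYP-D3(BJ)/def2-SVP is 14.5 kcal/mol, for the methylthio member it is 10.7 kcal/mol; the gap is 3.8 kcal/mol, and the lower barrier is the methylthio member's.

The barriers at ωB97M-V/def2-TZVP are 18.1 kcal/mol for the methyl member and 14.1 kcal/mol for the methylthio member, a gap of 4.0 kcal/mol with the methylthio member as the lower.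

Set against B3LYP-D3(BJ)/def2-SVP, ωB97M-V/def2-TZVP moves the methyl member's barrier by +3.6 kcal/mol and the methylthio member's by +3.4 kcal/mol; the gap, the methylthio member's barrier less the methyl member's, goes from -3.8 kcal/mol to -4.0 kcal/mol: a move of 0.2 kcal/mol.

With 407 pairs of 380 reactions of this class counted, the sizes of the moves have these medians: 3.6 kcal/mol for a barrier, 0.4 kcal/mol for a gap; for eight of ten gaps the move is 1.1 kcal/mol or less; the order that is called at B3LYP-D3(BJ)/def2-SVP, in 282 pairs, stands at ωB97M-V/def2-TZVP in 258, is turned round in 5 and is too close to call in 19; the count takes in this pair too.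

Should a further pair of this class come up, take the gap at B3LYP-D3(BJ)/def2-SVP as the estimate of the gap at ωB97M-V/def2-TZVP, usually to within 1.1 kcal/mol; against a gap's 0.4 kcal/mol, a barrier's own median move is 3.6 kcal/mol: twice as much or more; none of these numbers says how accurate either level is.

For this pair the gap's move is 0.2 kcal/mol: within the 1.1 kcal/mol that covers eight cases of ten; the methylthio member has the lower barrier at B3LYP-D3(BJ)/def2-SVP and at ωB97M-V/def2-TZVP alike: the order holds.

How often such an estimate holds was counted on some computed cases of the class; for further cases it may hold less often.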